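The ylide `[CH:5]#[N+:6][CH2-:7]` is drawn with a formal negative charge on its methylene carbon C7, a positive charge on N6 and a terminal carbon C5 bearing one hydrogen. Its partner `[CH2:9]=[C:4](SC)C(=O)OC` carries a methyl ester group and a methylthio group on C4, while C9 is an unsubstituted methylene end. In the step, C5-C9 forms and C7-C4 forms, which gives `COC(=O)[C@:4]1(SC)[CH2:9][CH:5]=[N:6][CH2:7]1`, a five-membered ring in which C4 is quaternary.

The forecaster reasoned that the ylide is a very reactive partner and that the ester group would make the alkene receptive to attack by C7. It thought the methylthio group would steady the charge developing on the alkene. The cost was expected to lie in bending the linear ylide and in pyramidalising C4, so the barrier should be low but positive. For the reaction energy, the forecaster argued that two new sigma bonds would replace weak pi bonding and that the instability of the ylide would be relieved. A very exothermic step was therefore expected.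

On conventions, what follows is electronic energy at ωB97M-V/def2-TZVP on geometries from B3LYP-D3(BJ)/def2-SVP in the gas phase wherever nothing else is named, with each barrier counted from the separated molecules. For the saddle point with the ester carbonyl group s-cis to the reacting double bond, the calculation gives a -1.1 kcal/mol barrier in electronic energy above the separated molecules at ωB97M-V/def2-TZVP//B3LYP-D3(BJ)/def2-SVP in the gas phase. The blind forecast of 6.0 kcal/mol for the barrier in electronic energy above the separated molecules at ωB97M-V/def2-TZVP//B3LYP-D3(BJ)/def2-SVP in the gas phase was 7.1 kcal/mol too high. The ring closure itself comes with a reaction energy of -76.5 kcal/mol in electronic energy between the separate, relaxed molecules of the two sides at ωB97M-V/def2-TZVP//B3LYP-D3(BJ)/def2-SVP in the gas phase. As for that quantity, the blind forecast of -58.0 kcal/mol for the reaction energy in electronic energy between the separate, relaxed molecules of the two sides at ωB97M-V/def2-TZVP//B3LYP-D3(BJ)/def2-SVP in the gas phase was 18.5 kcal/mol too high.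

The same saddle point can be quoted in other kinds of energy. With the vibrational ground level included, one obtains a 0.2 kcal/mol barrier in electronic energy with zero-point energy above the separated molecules at ωB97M-V/def2-TZVP//B3LYP-D3(BJ)/def2-SVP in the gas phase. The thermal correction leads to a -0.3 kcal/mol barrier in enthalpy above the separated molecules at ωB97M-V/def2-TZVP//B3LYP-D3(BJ)/def2-SVP in the gas phase. Next comes an 11.9 kcal/mol barrier in free energy (harmonic, 1 atm) above the separated molecules at ωB97M-V/def2-TZVP//B3LYP-D3(BJ)/def2-SVP in the gas phase. A different handling of the softest vibrations yields a 12.3 kcal/mol barrier in free energy (low modes after Grimme, 1 atm) above the separated molecules at ωB97M-V/def2-TZVP//B3LYP-D3(BJ)/def2-SVP in the gas phase. The standard state of a free energy is the reference concentration or pressure assigned to every species, and for dissolved species it is conventionally one mole per litre. With that reference the harmonic value becomes a 10.0 kcal/mol barrier in free energy (harmonic, 1 M) above the separated molecules at ωB97M-V/def2-TZVP//B3LYP-D3(BJ)/def2-SVP in the gas phase.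

The remaining choice is the starting point of the count. The two partners form a complex ahead of the saddle point, and from it the climb is a 3.8 kcal/mol barrier in electronic energy above the complex of the two partners at ωB97M-V/def2-TZVP//B3LYP-D3(BJ)/def2-SVP in the gas phase. The free-energy counterpart is a 5.8 kcal/mol barrier in free energy (harmonic, 1 atm) above the complex of the two partners at ωB97M-V/def2-TZVP//B3LYP-D3(BJ)/def2-SVP in the gas phase.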